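Put yourself where the forecaster stood. It had the two structures, the bonds that change, the level and the medium. What it lacked was any result of the calculation: any energy, any length, any charge. Here is the step it was shown: `C[C:6](=O)[O:9]/[CH:3]=[N:7]/c1cc(F)cc(F)c1>>C[C:6](=O)[N:7](c1cc(F)cc(F)c1)[CH:3]=[O:9]`.

The step drawn here, read from left to right, is a Mumm rearrangement.

What can you read off the drawing? On the left the acetyl group sits on O9, O9 is joined to C3, and C3 carries a double bond to N7, which bears the difluorophenyl ring. On the right N7 carries the acetyl group, the formyl group and that same ring. N7-C6 forms and O9-C6 breaks. C3-O9 rises to a double bond, while C3-N7 drops to a single bond.

What would you forecast from that alone? The forecaster pictured a tight ring through O9, C3, N7 and C6 at the saddle point, with C6 bridging oxygen and nitrogen. It reasoned that such a ring would give poor orbital alignment at the acyl carbon. It also thought that the fluorinated ring would weaken N7 as a nucleophile. The forecaster judged that these two costs would outweigh a favourable slope toward the product, and it fixed its barrier on those grounds. For the geometry, the forecaster reasoned that a ring this tight would leave both bonds partly made at the saddle point. It expected the forming N7-C6 bond to be somewhat longer than the breaking O9-C6 bond. The forecaster concluded that the transition state would be central.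

Now to the calculation, and to the new bond. On the product side you meet an N7-C6 distance of 1.43 Å at the product end of the path. At the saddle point the structure has an N7-C6 distance of 1.95 Å at the transition state. The forecast of 1.95 Å for N7-C6 turned out exactly right, which counts as a hit.

What about the bond that breaks? The reactant has an O9-C6 distance of 1.41 Å at the reactant end of the path. The saddle point, in turn, has an O9-C6 distance of 1.83 Å at the transition state. The forecast of 1.85 Å for O9-C6 turned out 0.02 Å too long, which counts as a hit.

That saddle point carries a single imaginary frequency of 338i cm-1. What moves in that mode? O9-C6 makes up 66% of the stretching of the two forming and breaking bonds in the imaginary mode, and N7-C6 makes up 34% of the stretching of the two forming and breaking bonds in the imaginary mode.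

To go beyond distances you need a measure: bond orders are Wiberg bond orders in the IAO basis and charges are IAO charges. Compare O9 with a charge of -0.31 e at the reactant end of the path and O9 with a charge of -0.42 e at the transition state. Beside them stand N7 with a charge of -0.31 e at the reactant end of the path and N7 with a charge of -0.29 e at the transition state.

The optimised saddle point has a bond order of 0.38 for N7-C6 and a bond order of 0.41 for O9-C6. Within the ring of atoms you also find a bond order of 1.39 for C3-O9 and a bond order of 1.50 for C3-N7.

How far have the bonds come? N7-C6 stands at 37% of its change in bond order, and O9-C6 stands at 56% of its change in bond order. The two forming and breaking bonds have made 46% of their change in bond order on average, and the structure has a synchronicity of 0.79 at the transition state. The blind forecast that the transition state would be central holds: the transition state is central.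

That leaves the energies. The level is B3LYP-D3(BJ)/def2-SVP in the gas phase, the energies are given in free energy (low modes after Grimme, 1 atm) and a barrier is counted from the minimum at the reactant end of the path, unless something else is named. Across the whole step the calculation has a reaction energy of -14.3 kcal/mol at B3LYP-D3(BJ)/def2-SVP in the gas phase, in free energy (low modes after Grimme, 1 atm), between the minima at the two ends of the path.

And how high is the pass? One functional gives a 23.0 kcal/mol barrier at M06-2X/def2-TZVP//B3LYP-D3(BJ)/def2-SVP in the gas phase, in free energy (low modes after Grimme, 1 atm), above the minimum at the reactant end of the path. A second gives a 20.3 kcal/mol barrier at ωB97M-V/def2-TZVP//B3LYP-D3(BJ)/def2-SVP in the gas phase, in free energy (low modes after Grimme, 1 atm), above the minimum at the reactant end of the path. A third gives a 17.9 kcal/mol barrier at PBE0-D3(BJ)/def2-TZVP//B3LYP-D3(BJ)/def2-SVP in the gas phase, in free energy (low modes after Grimme, 1 atm), above the minimum at the reactant end of the path. Then comes an 18.2 kcal/mol barrier at B3LYP-D3(BJ)/def2-SVP in the gas phase, in free energy (low modes after Grimme, 1 atm), above the minimum at the reactant end of the path. The blind forecast of 30.0 kcal/mol for the barrier in free energy (low modes after Grimme, 1 atm) above the minimum at the reactant end of the path at B3LYP-D3(BJ)/def2-SVP in the gas phase turned out 11.8 kcal/mol too high.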